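`CC[N:9]=[N+:3]=[N-:4].N#Cc1cccc([C:8]#[CH:6])c1>>CC[n:9]1[n:3][n:4][c:8](-c2cccc(C#N)c2)[cH:6]1`

`CC[N:9]=[N+:3]=[N-:4].c1coc([C:8]#[CH:6])n1>>CC[n:9]1[n:3][n:4][c:8](-c2ncco2)[cH:6]1`

Each of the two reactions drawn here, read from left to right, is a 1,3-dipolar cycloaddition of an azide to an alkyne.

Both reactions start from the same azide, ethyl azide, a chain of three nitrogen atoms: N9 carries the ethyl group, N3 is the central nitrogen and N4 the terminal one. Both alkynes are terminal as well: C6 carries a hydrogen, and C8, joined to C6 by the triple bond, carries the group that differs. In both reactions two bonds form, N9-C6 and N4-C8, and they join the ends of the azide to the two alkyne carbons. As drawn, no bond breaks outright. N9-N3 and N3-N4 stay in place as ring bonds, and C6-C8, triple in the alkyne, stands as a ring bond in the product. The one change from member to member is the group on C8, and it sits directly on an atom that gains a bond. In the 3-cyanophenyl member it is a benzene ring joined to C8 through one ring carbon, with a cyano group in the meta position to that carbon. In the oxazol-2-yl member it is a five-membered oxazole ring joined to C8 through the carbon that lies between its oxygen and its nitrogen. Each product is a five-membered triazole ring, closed in the sequence N9, N3, N4, C8, C6, with the ethyl group on N9, a hydrogen on C6 and the member's own group on C8.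

At 1.0 kcal/mol or less a gap counts as too close to call; both members' barriers are counted from the separated molecules; every barrier below is an electronic energy in the gas phase; one set of geometries, from B3LYP-D3(BJ)/def2-SVP, serves both levels. At B3LYP/def2-SVP the barrier is 19.6 kcal/mol for the 3-cyanophenyl member and 18.5 kcal/mol for the oxazol-2-yl member: the two lie 1.1 kcal/mol apart, and the oxazol-2-yl member has the lower barrier. At B3LYP-D3(BJ)/def2-SVP the calculation gives 13.7 kcal/mol for the 3-cyanophenyl member and 13.2 kcal/mol for the oxazol-2-yl member; the gap, 0.5 kcal/mol, is too close to call. Going from B3LYP/def2-SVP to B3LYP-D3(BJ)/def2-SVP, the barrier of the 3-cyanophenyl member moves by -5.9 kcal/mol, that of the oxazol-2-yl member by -5.3 kcal/mol: the gap (the oxazol-2-yl member's barrier less the 3-cyanophenyl member's) goes from -1.1 kcal/mol to -0.5 kcal/mol and so moves by 0.6 kcal/mol. Across 510 counted pairs of 385 reactions in this class, the same change of level moves a barrier by 6.4 kcal/mol in the median and a pair's gap by 0.6 kcal/mol, sizes without sign; eight of ten gaps move by 1.4 kcal/mol or less; counted over the 263 pairs whose gap is called at B3LYP/def2-SVP: the same order at B3LYP-D3(BJ)/def2-SVP in 197, the other order in 7, too close to call in 59; this pair is among those counted. Turning to a further pair of the class, the gap at B3LYP-D3(BJ)/def2-SVP is estimated as the gap at B3LYP/def2-SVP, plus or minus 1.4 kcal/mol in eight cases of ten; a single barrier is another matter: its median move, 6.4 kcal/mol, is at least twice the gap's, 0.6 kcal/mol; the 1.4 kcal/mol comes from the spread of the gaps' moves and says nothing of the error of either level. This pair's own move of the gap, 0.6 kcal/mol, lies within the 1.4 kcal/mol that covers eight cases of ten; and the order that is called at B3LYP/def2-SVP cannot be called at B3LYP-D3(BJ)/def2-SVP.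

How often such an estimate holds was counted on some computed cases of the class; for further cases it may hold less often.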